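What happens to the bonds in this step, and how far apart do the barriers from two kinds of calculation lie, for this step and for others of its kind?

Start with the groups on and next to the reacting atoms, as drawn: `C[C:4](=O)[C:5](C)(C)O[C:8](N)=[O:3]>>C[C:4](=O)[O:3][C:8]1(N)O[C:5]1(C)C`.

This step is classed by the bonds that change in it: a carbon-carbon bond forms, a carbon-oxygen bond forms, a carbon-carbon bond breaks and a carbon-oxygen double bond becomes a single bond; the other members are steps that start from one molecule, taken from two public data sets and computed anew, that share this pattern.

Membership goes by the changing bonds and by which of them share an atom, not by what else the molecule bears; the largest member has 10 non-hydrogen atoms.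

C4 is a ketone carbon: it bears a methyl group and a doubly bonded oxygen, and it is joined to C5. C5 bears two methyl groups and the singly bonded oxygen of a carbamate group. That oxygen links C5 to C8, the carbamate carbon, which bears an amino group and the doubly bonded O3. Counted along the chain from C4, the atoms run C5, the carbamate oxygen, C8, O3.

Four bonds take part. C5-C4 breaks, which parts the acetyl unit, C4 with its methyl group and its oxygen, from C5. C4-O3 forms, and that new bond places the acetyl unit on the oxygen that was the carbamate's carbonyl oxygen. C5-C8 forms, and C8-O3 drops to a single bond. At the saddle point the reacting atoms C4, C5, C8 and O3 form a ring of four atoms.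

New in the product `C[C:4](=O)[O:3][C:8]1(N)O[C:5]1(C)C` is a three-membered ring of C5, C8 and the oxygen that linked them in the reactant. On this ring C8 now bears the amino group and O3, and C5 bears the two methyl groups. O3 joins C8 to the acetyl group as an ester.

Both barriers are electronic energies in the gas phase, counted from the minimum at the reactant end of the path, on geometries from B3LYP-D3(BJ)/def2-SVP.

The barrier of this step: 80.6 kcal/mol at B3LYP/def2-SVP; 80.4 kcal/mol at B3LYP-D3(BJ)/def2-SVP; the move, -0.2 kcal/mol.

The class's own record, 119 steps computed alike: a median move of -0.1 kcal/mol, eight of ten from -1.0 kcal/mol to +0.4 kcal/mol: this step lies inside that span.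

The class's median move is small, -0.1 kcal/mol, so it is the allowance that counts; for a next step computed alike expect the barrier at B3LYP-D3(BJ)/def2-SVP within 0.9 kcal/mol of its barrier at B3LYP/def2-SVP plus the class's median: of the steps counted, eight of ten or more bear that out.

Left as it stands, this step's 80.6 kcal/mol at B3LYP/def2-SVP lies 0.2 kcal/mol from its barrier at B3LYP-D3(BJ)/def2-SVP; once the median is added the distance is 0.1 kcal/mol (the sum: 80.5 kcal/mol): within the allowance.

This step belongs to the 119 steps counted.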